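Two bonds have to break in `CCO[C@@]1(C)C[C@:2]2(C)[N:4]=[CH:6][C@H:8]1[N:3]=[N:5]2>>CCO[C@@]1(C)C[C:2](C)=[N:4][CH:6]=[CH:8]1.[N:3]#[N:5]`: C2-N5 and N3-C8. No bond forms between atoms that were apart as drawn, so the rest of the job falls to bonds already in place.

I start with the left-hand structure, which is a cage. A ring of six atoms runs from C2 through N4, C6 and C8 to the carbon carrying the ethoxy group and a methyl group, and on through a methylene group back to C2. N3 and N5 form a bridge of two atoms that links C8 to C2, and a double bond joins them. N4 and C6 are also joined by a double bond. C2 carries a methyl group, while C6 and C8 each carry a hydrogen.

Now cut the two bonds to the bridge. N3 and N5 come away as a molecule of nitrogen with nothing else attached, and N5-N3 rises to a triple bond. That leaves C2 and C8 each one bond short, and the ring has to settle the account. C2-N4 rises to a double bond, C6-N4 drops to a single bond, and C8-C6 rises to a double bond. The same six atoms still make up the ring on the right-hand side, with its two double bonds now in new places. The ethoxy carbon and the methylene group are spectators in all this, and they keep their substituents as drawn. One molecule goes in and two come out.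

How high is the barrier to losing nitrogen here?

Energies are electronic, at B3LYP-D3(BJ)/def2-SVP; the barrier is counted from the minimum at the reactant end of the path; each number in a solvent rests on single points at the gas-phase geometries and is set against the gas phase; 0.5 kcal/mol or less counts as about the same.

The calculation finds a barrier of 6.8 kcal/mol in the gas phase.

With the conductor-like model, acetonitrile raises the barrier by 1.8 kcal/mol; toluene raises it by 1.0 kcal/mol.

With SMD, acetonitrile raises the barrier by 2.1 kcal/mol; toluene raises it by 0.9 kcal/mol.

For each solvent the two continuum models, the conductor-like one and SMD, give barriers within 0.5 kcal/mol of each other.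

By charge is meant the IAO charge.

The labelled atoms are the ring carbons C2, C6 and C8, the ring nitrogen N4 and the bridge nitrogens N3 and N5; at them C2-N5 and N3-C8 break, N5-N3 rises to a triple bond, C2-N4 and C8-C6 each rise to a double bond, and C6-N4 drops to a single bond.

The labelled atoms bear about as much charge, whatever its sign, at the transition state as at the reactant end of the path.

Take 100 steps computed alike whose labelled atoms bear about as much charge, signs aside, at the transition state: acetonitrile in the conductor-like model lowers the barrier in 51 of them, leaves it about the same in 33 and raises it in 16; this step is among the 16 with the higher barrier; in SMD acetonitrile raises this step's barrier.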